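`C/N=[C:2](\C)[N:6](N)[C:3](C)=[CH2:9]`

Look with me at the ring of four atoms in which the bonds change at the saddle point: C2, N6, C3 and C9. Where do these atoms stand in the reactant `C/N=[C:2](\C)[N:6](N)[C:3](C)=[CH2:9]`? N6 carries an amino group and holds two carbon substituents. One of them is C2, the carbon of the methylimine unit. The other is C3, which bears a methyl group and a double bond to the methylene end C9. Now read the product `C/N=[C:2](\C)[CH2:9]/[C:3](C)=[N:6]/N`. What has happened? C2 has left N6 and sits on C9. In bond terms, C9-C2 forms and C2-N6 breaks. In the same step C3-N6 rises to a double bond and C9-C3 drops to a single bond. You can write the whole step as `C/N=[C:2](\C)[N:6](N)[C:3](C)=[CH2:9]>>C/N=[C:2](\C)[CH2:9]/[C:3](C)=[N:6]/N`.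

So the imine carbon migrates from nitrogen to carbon across C3, and the four reacting atoms close the ring you began with. How high is the saddle point of such a shift above the reactant minimum? And how does the answer depend on the level you ask?

You need a convention before any number: energies are given in electronic energy at B3LYP-D3(BJ)/def2-SVP in the gas phase, unless something else is named, and a barrier is counted from the minimum at the reactant end of the path. The geometries were optimised at B3LYP-D3(BJ)/def2-SVP, and for the migration the calculation finds a barrier of 56.3 kcal/mol in electronic energy above the minimum at the reactant end of the path at B3LYP-D3(BJ)/def2-SVP in the gas phase. What about the two ends of the path? Between them lies a -3.2 kcal/mol reaction energy in electronic energy between the minima at the two ends of the path at B3LYP-D3(BJ)/def2-SVP in the gas phase.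

Now take the other levels by name, one after another. Start with the level whose name differs only by the missing dispersion term: going from B3LYP-D3(BJ)/def2-SVP to B3LYP/def2-SVP//B3LYP-D3(BJ)/def2-SVP, in electronic energy in the gas phase, moves the barrier, counted from the minimum at the reactant end of the path, by 0.6 kcal/mol, which counts as about the same. For reactant and product you get a -4.2 kcal/mol reaction energy in electronic energy between the minima at the two ends of the path at B3LYP/def2-SVP//B3LYP-D3(BJ)/def2-SVP in the gas phase.

Next in line: going from B3LYP-D3(BJ)/def2-SVP to M06-2X/def2-TZVP//B3LYP-D3(BJ)/def2-SVP, in electronic energy in the gas phase, moves the barrier, counted from the minimum at the reactant end of the path, by 0.1 kcal/mol, which counts as about the same. The two minima are separated by a -4.6 kcal/mol reaction energy in electronic energy between the minima at the two ends of the path at M06-2X/def2-TZVP//B3LYP-D3(BJ)/def2-SVP in the gas phase.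

One level remains: going from B3LYP-D3(BJ)/def2-SVP to ωB97M-V/def2-TZVP//B3LYP-D3(BJ)/def2-SVP, in electronic energy in the gas phase, lowers the barrier, counted from the minimum at the reactant end of the path, by 1.8 kcal/mol. Its result for the two ends is a -5.7 kcal/mol reaction energy in electronic energy between the minima at the two ends of the path at ωB97M-V/def2-TZVP//B3LYP-D3(BJ)/def2-SVP in the gas phase.

Do you want all four barriers side by side for your notes? Write them down like this: with the saddle point and the minima on both sides kept as optimised at B3LYP-D3(BJ)/def2-SVP, the barrier in electronic energy above the minimum at the reactant end of the path in the gas phase comes to 56.3 kcal/mol at B3LYP-D3(BJ)/def2-SVP, 55.7 kcal/mol at B3LYP/def2-SVP, 56.5 kcal/mol at M06-2X/def2-TZVP and 54.5 kcal/mol at ωB97M-V/def2-TZVP.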